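The bonds to be made and broken are read from `COC(=O)[C@@:6]12[C@H](C)[C@@H]([N+](=O)[O-])[C@@H:8]([CH:2]=[CH:9]1)[O:7][C:4]2=O>>COC(=O)[C:6]1=[CH:9][CH:2]=[CH:8][C@H]([N+](=O)[O-])[C@H]1C.O=[C:4]=[O:7]`: between atoms that were apart, none is made, and two are broken, C6-C4 and C8-O7. The step drawn here, read from left to right, is a retro-Diels-Alder loss of carbon dioxide from the bicyclic adduct of a 2-pyrone and an alkene. The reactant `COC(=O)[C@@:6]12[CH:9]=[CH:2][C@@H:8]([O:7][C:4]1=O)[C@H]([N+](=O)[O-])[C@H]2C` has two bridgehead carbons, C6 and C8, linked by three bridges of two atoms each. One bridge is the pair C9 and C2, joined by a double bond, with C9 bound to C6 and C2 bound to C8. The second bridge runs through C4 and O7: C4 is a carbonyl carbon bound to C6 and to O7, and O7 is bound to C8. The third bridge consists of two saturated carbons, one bearing a methyl group and bound to C6, the other bearing a nitro group and bound to C8. Each of the three rings of the bicycle therefore has six atoms. C6 carries the methyl ester group, and its four neighbours are all carbons: the ester carbon, C4, C9 and the methyl-bearing carbon. C8 carries one hydrogen, and its other neighbours are O7, C2 and the nitro-bearing carbon. C2 and C9 carry one hydrogen each. The methyl group stands on the carbon next to C6, and the nitro group on the carbon next to C8. Two molecules come out of the step. The small one, `O=[C:4]=[O:7]`, is carbon dioxide: it holds C4, O7 and the carbonyl oxygen of C4, and O7-C4 rises to a double bond. The other product, `COC(=O)[C:6]1=[CH:9][CH:2]=[CH:8][C@H]([N+](=O)[O-])[C@H]1C`, has a ring of six carbons: C6, C9, C2, C8, the nitro-bearing carbon and the methyl-bearing carbon. In this ring C6-C9 rises to a double bond, C2-C8 rises to a double bond and C9-C2 drops to a single bond, and the two new carbon-carbon double bonds are conjugated. The ester group stays on C6, which is now a carbon of a double bond. Of the four stereocentres of the reactant, C6 and C8 are gone from the ring of the product, and the two carbons bearing the methyl and nitro groups remain. How far a bond has come means the share that it has made of its change in Wiberg bond order between the path's two ends; energies are electronic, at B3LYP-D3(BJ)/def2-SVP, in the gas phase, counted from the minimum at the reactant end of the path. The barrier comes to 29.6 kcal/mol, the reaction energy to -13.6 kcal/mol. The saddle point has C6-C4 at 1.82 Å (bond order 0.56) and C8-O7 at 2.12 Å (bond order 0.29). The 246 steps of its class, computed alike, have a median of 54% for how far the two breaking bonds have come at the saddle point, and eight of ten lie between 53% and 55%; here it is 53% on the mean: this step lies at the lower edge of that span, within a point of its end. Of these steps the half with a reaction energy of -9.5 kcal/mol or under has its saddle points at a median of 54%, the other half at 54%: within a point of each other: in this class the two halves do not part; this step is of the more downhill half. Over 167 classes computed alike the classes' saddle points lie at a median of 26% in the most downhill third of the classes, by their median reaction energies (-107.9 kcal/mol to -35.0 kcal/mol), of 39% in the middle third and of 51% in the third at the uphill end (-7.8 kcal/mol to +38.4 kcal/mol); this step's class, at -9.5 kcal/mol, stands in the middle third; for related steps textbooks know this direction, the more downhill the earlier the saddle point, as the Hammond postulate. Over the steps of this step's class the bond in C6-C4's place is the further along at the saddle point in 0 of every 100, the one in C8-O7's place in 100; in 0 the two are level or no call can be made; in this step C8-O7 is the further along. On a next step of this step's class allow for one point to either side of the class's median: eight of ten or more of its steps lie within that. With the geometries unchanged, a better level, ωB97M-V/def2-TZVP, gives this step a barrier of 37.2 kcal/mol and a reaction energy of -8.9 kcal/mol.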